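In `COC(=O)[CH:6]=[N+:1]=[N-:3].CC[C:7](C)=[S:5]>>CC[C@:7]1(C)[N:3]=[N:1][C@@H:6](C(=O)OC)[S:5]1`, the diazo carbon C6 bears one hydrogen and a methyl ester group, and the thiocarbonyl carbon C7 bears a methyl group and an ethyl group. The step drawn here, read from left to right, is a 1,3-dipolar cycloaddition of a diazo compound to a thiocarbonyl group. The diazo reactant is methyl diazoacetate, in which C6 is bonded to N1 and N1 to the terminal nitrogen N3; N1 carries a formal positive charge and N3 a formal negative charge. The other reactant is a thioketone, whose sulfur S5 is double-bonded to C7. Two bonds form: C6-S5 joins the diazo carbon to the sulfur, and N3-C7 joins the terminal nitrogen to the thiocarbonyl carbon. C6-N1 drops to a single bond, and S5-C7 drops to a single bond. The product carries no formal charges, and in it S5, C6, N1, N3 and C7 make up a five-membered ring with a double bond between N1 and N3. C6 and C7 are both stereocentres in the product, and the drawing gives each a defined configuration. The geometries are those optimised in the gas phase, and a solvent model enters by single-point energies on them; barriers are told in electronic energy, at B3LYP-D3(BJ)/def2-SVP; a barrier is counted from the separated molecules. For this step the calculation gives a barrier of 5.3 kcal/mol in the gas phase and of 7.4 kcal/mol in a conductor-like polarizable continuum model of acetonitrile; the shift with the change of medium is +2.1 kcal/mol. Taking the 46 counted steps of the class together, the shifts centre on a median of +1.8 kcal/mol, with eight of ten inside +0.8 kcal/mol to +2.6 kcal/mol; this step, itself counted, lies within that span. If a further step of this class is in question, add 1.8 kcal/mol to the value in the gas phase, and the result estimates that step's barrier in the conductor-like model of acetonitrile; the margin on that is 1.0 kcal/mol (so far does the span reach from its median); that margin is on the change of medium alone; with 1.0 kcal/mol of margin on 1.8 kcal/mol, eight cases of ten share the sign of the shift, while its size runs from +0.8 kcal/mol to +2.6 kcal/mol. Carried out on this step, the rule gives 5.3 kcal/mol plus 1.8 kcal/mol, that is 7.1 kcal/mol; in the conductor-like model of acetonitrile the calculation finds 7.4 kcal/mol, and that leaves 0.3 kcal/mol, inside the margin; had nothing been added, 2.1 kcal/mol would lie between the two.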